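Question: given `COC(OC)/[C:9](=[CH:8]/[O:2][C:3](C)=O)[C:1](C)=[O:6]>>COC(OC)/[C:9]([CH:8]=[O:2])=[C:1](\C)[O:6][C:3](C)=O`, with O6-C3 to be made and O2-C3 to be broken, what happens at the reacting atoms, and what barrier does the step carry? The step drawn here, read from left to right, is a 1,5-shift of an acyl group between the two oxygens of an enol ester of a 1,3-dicarbonyl compound. The reactant `COC(OC)/[C:9](=[CH:8]/[O:2][C:3](C)=O)[C:1](C)=[O:6]` is built on the carbon-carbon double bond C9-C8. C9 carries a dimethoxymethyl group and the ketone carbon C1, which bears a methyl group and is doubly bonded to O6. C8 carries one hydrogen and the oxygen O2. O2 is the ester oxygen of an acetate: it is bonded to the acyl carbon C3, which bears a methyl group and a carbonyl oxygen that has no label. The chain O2, C8, C9, C1, O6 has five atoms and joins the two oxygens between which C3 passes. In the same step O6-C3 forms and O2-C3 breaks. C3 keeps its methyl group and its carbonyl oxygen; only the oxygen bonded to it is a different one. The four bonds of the chain also change: O6-C1 drops to a single bond, C1-C9 rises to a double bond, C9-C8 drops to a single bond and C8-O2 rises to a double bond. The dimethoxymethyl group, the methyl group on C1 and the hydrogen on C8 stay where they are drawn. The product `COC(OC)/[C:9]([CH:8]=[O:2])=[C:1](\C)[O:6][C:3](C)=O` is an isomer of the reactant, with an aldehyde at C8, whose oxygen is O2. C1 now bears the methyl group and the acetate oxygen O6, and it is doubly bonded to C9. Geometries from B3LYP-D3(BJ)/def2-SVP; on them electronic energies in the gas phase, barriers from the reactant at its lowest located minimum. This step's barrier reads 13.2 kcal/mol at B3LYP-D3(BJ)/def2-SVP and 14.5 kcal/mol at B3LYP-D3(BJ)/def2-TZVP, a move by +1.3 kcal/mol. In its class, 160 steps computed alike, the same change comes to -0.1 kcal/mol in the median and to between -0.5 kcal/mol and +0.7 kcal/mol in eight of ten: this step lies over the upper end of that span. Between B3LYP-D3(BJ)/def2-SVP and B3LYP-D3(BJ)/def2-TZVP the class's median move is small, -0.1 kcal/mol: on a next step of this class computed alike it is the allowance that counts: 0.8 kcal/mol around the barrier at B3LYP-D3(BJ)/def2-SVP with the median added, as in eight of ten or more of these steps. On this step itself 13.2 kcal/mol with the median added gives 13.1 kcal/mol, 1.4 kcal/mol from the 14.5 kcal/mol at B3LYP-D3(BJ)/def2-TZVP: outside that allowance.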